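`C[C:8]#[N+:7][O-:9].CC[C:4](C(=O)OC)=[CH2:3]`

Two bonds have to be made, C8-C3 and O9-C4, and none has to be broken outright, in this reaction as drawn: `C[C:8]#[N+:7][O-:9].CC[C:4](C(=O)OC)=[CH2:3]>>CC[C@@:4]1(C(=O)OC)[O:9][N:7]=[C:8](C)[CH2:3]1`. The step drawn here, read from left to right, is a 1,3-dipolar cycloaddition of a nitrile oxide to an alkene.

The nitrile oxide, `C[C:8]#[N+:7][O-:9]`, offers a chain of three reacting atoms: C8, N7 and O9. C8 carries a methyl group and a triple bond to N7. N7 carries a formal positive charge and a single bond to O9, and O9 carries the formal negative charge. The two charges sit on neighbouring atoms, and the molecule as a whole is neutral.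

The alkene, `CC[C:4](C(=O)OC)=[CH2:3]`, brings the other two reacting atoms, C3 and C4, joined by a double bond. C3 is a methylene end with two hydrogens. C4 is the substituted end: it has no hydrogen, and it carries an ethyl group and a methyl ester group, the ester attached through its carbonyl carbon. No bond inside the ethyl group or the ester group changes in the drawing.

The labels give the pairing. C8 of the nitrile oxide joins the methylene end C3, and O9 joins the substituted end C4. In the same step C3-C4 drops to a single bond, and C8-N7 drops to a double bond.

The product, `CC[C@:4]1(C(=O)OC)[CH2:3][C:8](C)=[N:7][O:9]1`, holds one new five-membered ring made of O9, N7, C8, C3 and C4, with a carbon-nitrogen double bond inside it, and the formal charges are gone. C8 now bears the methyl group and C3 as ring neighbour, C3 is a ring methylene, and C4 bears the ethyl group, the ester group, C3 and O9, and is drawn as a stereocentre with one configuration.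

Both barriers count from the separated molecules, at B3LYP-D3(BJ)/def2-SVP, with geometries and harmonic frequencies of that level, as ideal gases at 298.15 K and 1 atm each; in this class two molecules meet at the saddle point. From electronic to Gibbs free energy a barrier adds three changes: zero-point energy, thermal enthalpy, and entropy times minus the temperature. This reaction's barrier: 5.6 kcal/mol in electronic energy, 18.2 kcal/mol in free energy; the correction is +12.6 kcal/mol. The entropy term alone comes to +12.3 kcal/mol: at the saddle point two molecules move as one unit, and free motion has turned into vibration. 1,460 reactions of the class are counted: their median correction is +13.2 kcal/mol, and four of five run from +11.6 kcal/mol to +14.5 kcal/mol; here it lies inside that range. Adding 13.2 kcal/mol to the electronic barrier of each of these reactions gave the one in free energy to within 1.6 kcal/mol in at least four cases in five: the margin to keep. 5.6 kcal/mol plus 13.2 kcal/mol makes 18.8 kcal/mol; computed: 18.2 kcal/mol; the gap, 0.6 kcal/mol, lies inside the margin.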